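`C[CH:8](C)[C:2](C)(C)[S@@:9](C)=[O:5]`

Methyl groups sit at each end of the reacting chain: two stand on C8, two stand on C2, and one stands on the sulfur S9, in `C[CH:8](C)[C:2](C)(C)[S@@:9](C)=[O:5]>>C[C:8](C)=[C:2](C)C.C[S:9][OH:5]`. The step drawn here, read from left to right, is a sulfoxide syn elimination.

The reactant is a single neutral molecule, a sulfoxide in which S9 has three partners: its methyl group, the oxygen O5 and the carbon C2. Besides S9, C2 carries its two methyl groups and C8, and it bears no hydrogen. C8 is the neighbouring carbon. It carries its two methyl groups, C2 and one hydrogen, H8. S9 is drawn with a defined configuration, and it is the one stereocentre of the reactant. O5 bears no hydrogen in the reactant and is bonded to S9 alone. Between H8 and O5, the drawn bonds run through C8, C2 and S9.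

The labels tell which bonds change. One bond forms and two break: H8-O5 forms, H8-C8 breaks and C2-S9 breaks. C8-C2, drawn single in the reactant, rises to a double bond, and S9-O5, drawn double, drops to a single bond. The four methyl groups on C8 and C2 and the methyl group on S9 stay as drawn on both sides, and no formal charge is drawn on either side.

One molecule gives two. One product is the alkene `C[C:8](C)=[C:2](C)C`, with a new double bond between C8 and C2, each of which now bears two methyl groups. The other is `C[S:9][OH:5]`, methanesulfenic acid, in which O5 now bears the former H8.

Counted from the reactant at its lowest located minimum: electronic energies, gas phase, geometries from B3LYP-D3(BJ)/def2-SVP throughout. +1.1 kcal/mol: by so much this step's barrier moves from B3LYP/def2-SVP, 21.6 kcal/mol, to B3LYP-D3(BJ)/def2-SVP, 22.7 kcal/mol. Over 35 steps of the class, computed alike, that change has a median of +0.7 kcal/mol; its middle eight tenths run from -0.3 kcal/mol to +1.2 kcal/mol: this step lies inside that span. For a next step of this class computed alike: add the class's median to the barrier at B3LYP/def2-SVP and allow for 1.0 kcal/mol: in eight of ten or more of these steps the sum lay that near the barrier at B3LYP-D3(BJ)/def2-SVP. For this step too the sum came within the allowance: 22.3 kcal/mol, 0.4 kcal/mol from its barrier at B3LYP-D3(BJ)/def2-SVP; with nothing added the two barriers lie 1.1 kcal/mol apart; this step is one of the 35 steps counted. On the same geometries the more reliable ωB97M-V/def2-TZVP gives this step a barrier of 35.8 kcal/mol.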